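`COC(=O)O[C:2]1=[CH:3][C@@H:5](C)[N:1]=[N:7][CH2:4]1`

Notes to self, reading the drawing. C2 of `COC(=O)O[C:2]1=[CH:3][C@@H:5](C)[N:1]=[N:7][CH2:4]1` carries the methoxycarbonyloxy group through an oxygen, C5 carries a methyl group and one hydrogen, and C4, bonded to C2 and N7, is a methylene. On the other side of the arrow stand `COC(=O)O[C:2](/[CH:3]=[CH:5]\C)=[CH2:4]` and `[N:1]#[N:7]`.

As drawn, from left to right, this step is a retro-Diels-Alder loss of dinitrogen from a 3,6-dihydropyridazine to a diene.

The ring of the reactant has six atoms, in the sequence C2, C3, C5, N1, N7, C4. Two bonds break: C5-N1 and C4-N7. These are the two ring bonds from carbon to nitrogen, and N1 and N7 leave as one molecule. N7-N1 is drawn double in the ring and triple in dinitrogen. In the carbon chain, C3-C2 drops to a single bond, C5-C3 rises to a double bond, and C2-C4 rises to a double bond. C4 ends as the terminal methylene of the diene, with the methoxycarbonyloxy group on its neighbour C2. C5 is a stereocentre in the ring; in the diene it is an alkene carbon, and its methyl group is drawn cis to C2 across C5-C3.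

No structure was relaxed in a solvent model: each such model acts on the gas-phase geometries as they are; the level is B3LYP-D3(BJ)/def2-SVP throughout, and the kind of energy is electronic; every barrier is taken from the reactant at its lowest located minimum.

This step's barrier stands at 14.7 kcal/mol in a conductor-like polarizable continuum model of acetonitrile and at 15.4 kcal/mol in the SMD (solvation model based on density) continuum model of acetonitrile; that makes a shift of +0.7 kcal/mol.

Looking at all 345 counted steps of this class, the median shift of the barrier is +0.7 kcal/mol; eight of ten lie between +0.5 kcal/mol and +0.9 kcal/mol; this step is one of the counted; it lies within that span.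

If a further step of this class is in question, the barrier in the conductor-like model of acetonitrile plus 0.7 kcal/mol serves as the estimate of the one in the SMD model of acetonitrile; the margin that goes with the estimate is 0.2 kcal/mol (so far does the span reach from its median); the margin takes up the spread of the shift: how near a continuum model comes to a real solvent is another matter.

Put to this step, the rule gives 14.7 kcal/mol plus 0.7 kcal/mol, or 15.4 kcal/mol: to the tenth the barrier computed in the SMD model of acetonitrile; the barrier in the conductor-like model of acetonitrile, left as it is, lies 0.7 kcal/mol from the value computed in the SMD model of acetonitrile.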